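A: In `c1ncn2[c:9]([O-:2])nnc(c21)-c1ccccc1.O=C(NC)[CH2:6][Cl:8]>>c1cc(ccc1)-c1nn[c:9]([O:2][CH2:6]C(NC)=O)n2c1cnc2.[Cl-:8]`, O2-C6 has to form and C6-Cl8 has to break.

B: What carries those atoms?

A: O2 bears the formal negative charge and sits on C9. C9 is bonded to two ring nitrogens. C6 is a methylene carbon between Cl8 and the carbonyl carbon of the methylamide group.

B: And the rest of the substrate?

A: A six-membered ring fused to a five-membered ring, with a phenyl group on the six-membered one. On the product side, Cl8 stands alone as chloride, and O2 links C6 to C9.

B: Name the class.

A: In kind, the step is a substitution of halide by an aryloxide.

B: Then the open questions. How far apart are O2 and C6 in the transition state, and how stretched is C6-Cl8?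

A: The chloroacetamide has C6-Cl8 measuring 1.78 Å at the start of the path. The saddle point shows an O2-C6 length of 1.86 Å and C6-Cl8 at 2.41 Å in the transition structure. For comparison, the ether carries O2-C6 at 1.44 Å at the path's product end.

B: How much bonding do those two distances represent?

A: Throughout, charges and Wiberg bond orders stem from GFN2-xTB. The two reacting bonds carry a bond order of 0.45 for O2-C6 at the transition state and a bond order of 0.37 for C6-Cl8.

B: O2-C9 is drawn as a single bond on both sides. What does the calculation make of it?

A: That bond comes out with a bond order of 1.35 for O2-C9.

B: Which partner gives electrons?

A: The substrate has given up charge at the saddle point, and the chloroacetamide has taken up charge at the saddle point.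

B: What is the barrier?

A: On conventions, values are gas-phase free energy (low modes after Grimme, at 298 K and 1 atm), measured from the isolated molecules, where nothing else is named. Both energies and geometries were produced by a neural network potential, OrbMol v2. The step needs a 24.1 kcal/mol barrier. The barrier belongs to one starting conformer.

B: And where does the step finish?

A: The step comes with a 21.3 kcal/mol reaction energy between the separate, relaxed molecules of both sides. The potential stands in for ωB97M-V/def2-TZVPD.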